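`O=[C:4]=[CH:3]F.CC(C)OC[CH:6]=[O:5]`

The bonds you have to make are C3-C6 and C4-O5, and the double bonds you have to turn into single bonds are C3-C4 and C6-O5: `O=[C:4]=[CH:3]F.CC(C)OC[CH:6]=[O:5]>>CC(C)OC[C@@H:6]1[C@@H:3](F)[C:4](=O)[O:5]1`. As drawn, from left to right, this step is a [2+2] cycloaddition of a ketene with a carbonyl compound to a beta-lactone.

What are the two molecules? One is `O=[C:4]=[CH:3]F`, a ketene. Its C3 bears a fluorine atom and a hydrogen atom and is doubly bonded to C4, and C4 is doubly bonded in turn to its own oxygen atom. The other is `CC(C)OC[CH:6]=[O:5]`, an aldehyde. Its C6 bears one hydrogen atom, is doubly bonded to O5, and is attached to a methylene group. That methylene group leads on to an ether oxygen atom, and the ether oxygen carries an isopropyl group.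

Which atoms join? C3 of the ketene forms a new bond to C6 of the aldehyde, carbon to carbon. C4 of the ketene forms a new bond to O5 of the aldehyde, carbon to oxygen. Each molecule thus offers two neighbouring atoms, and you can see that each offers them from a double bond. C3-C4 drops to a single bond. C6-O5 drops to a single bond as well. What about the oxygen atom on C4? It stays doubly bonded to C4 throughout.

What do you hold at the end? You hold `CC(C)OC[C@@H:6]1[C@@H:3](F)[C:4](=O)[O:5]1`. New in it is a four-membered ring of C3, C4, O5 and C6. C4 now bears the ring's carbonyl oxygen, C3 still bears its fluorine atom, and C6 bears the ether side chain. C3 and C6 are stereocentres as drawn.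

In this class two molecules meet at the saddle point; level, geometries and harmonic frequencies: B3LYP-D3(BJ)/def2-SVP, gas phase; both barriers count from the separated molecules. The energy that vibrations keep at absolute zero, the zero-point energy, differs between starting point and saddle point: that difference is added. The barrier goes from 6.8 kcal/mol in electronic energy to 8.6 kcal/mol with zero-point energy: by +1.8 kcal/mol. Four in five of 380 counted reactions of the class show a correction from +1.2 kcal/mol to +1.9 kcal/mol, median +1.6 kcal/mol. A margin of 0.4 kcal/mol around the electronic barrier plus 1.6 kcal/mol took in at least four in five of these reactions: keep it for a further reaction. Here: 6.8 kcal/mol plus 1.6 kcal/mol makes 8.4 kcal/mol, against 8.6 kcal/mol computed: 0.2 kcal/mol apart, inside the margin.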